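Which bonds change when this four-membered ring opens, and how high is the barrier? Begin with the groups, on the structures as drawn: `c1ccc([C:1]2=[N:6][C@@H:5](C3CC3)[CH2:8]2)cc1>>c1ccc([C:1](/[N:6]=[CH:5]/C2CC2)=[CH2:8])cc1`. A phenyl group sits on C1, the ring carbon with the double bond to N6. C5 bears a cyclopropyl group and one hydrogen, and it is the stereocentre of the molecule. C8 is a ring methylene with its two hydrogens, joined to C1 on one side and to C5 on the other. N6 is bonded to C1 and C5 alone.

The step drawn here, read from left to right, is a four-electron ring opening of a 1-azetine.

Go round the ring of the reactant and you meet four bonds: the double bond C1-N6, then the single bonds N6-C5, C5-C8 and C8-C1. Each of them takes part in the change. Begin with the one that goes: C8-C5 breaks, the link between the methylene carbon and the carbon with the cyclopropyl group. That is the one bond lost, and it opens the ring. The other three stay as connections between the same atoms and change their order. C8-C1 rises to a double bond. N6-C5 rises to a double bond. C1-N6 drops to a single bond. The phenyl group and the cyclopropyl group stay whole, and every hydrogen stays on the carbon that bore it. Both sides are neutral molecules made of the same atoms. What is new in the product, `[CH2:8]=[C:1](/[N:6]=[CH:5]/C1CC1)c1ccccc1`, is an open chain with a terminal double bond from C1 to C8 and a double bond from N6 to C5, which now bears one hydrogen and the cyclopropyl group.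

Electronic energies in the gas phase, barriers from the reactant at its lowest located minimum; both levels on geometries from B3LYP-D3(BJ)/def2-SVP. From B3LYP/def2-SVP to B3LYP-D3(BJ)/def2-SVP this step's barrier goes from 30.2 kcal/mol to 30.1 kcal/mol: by -0.1 kcal/mol. The class's own record, 328 steps computed alike: a median move of -0.3 kcal/mol, eight of ten from -1.3 kcal/mol to +0.3 kcal/mol: this step lies inside that span. A small median move, -0.3 kcal/mol: on a next step of this class computed alike allow for 1.0 kcal/mol around the barrier at B3LYP/def2-SVP with the median added: so near the sum came to the barrier at B3LYP-D3(BJ)/def2-SVP in eight of ten or more of these steps. Tried on this step: 29.9 kcal/mol expected, 30.1 kcal/mol found at B3LYP-D3(BJ)/def2-SVP: off by 0.2 kcal/mol, inside the allowance.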